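Question: for the reaction `[H]/[N:1]=[CH:5]/[CH:3]=[N:9]\C.[H]/N=[CH:4]\C>>[H]/N=[C:4](\C)[N:9](C)/[CH:3]=[CH:5]\[NH2:1]`, which bonds change, in what sequence, where does the transition state lie, and how high is the barrier?

Start with the groups around the reacting atoms. In `[H]/[N:1]=[CH:5]/[CH:3]=[N:9]\C` two carbon-nitrogen double bonds stand next to each other, joined through C3 and C5. N9 carries a methyl group, and N1 carries a hydrogen. In `[H]/N=[CH:4]\C` the carbon C4 is doubly bonded to a nitrogen that bears a hydrogen, and C4 also carries a methyl group and the hydrogen H4. The product `[H]/N=[C:4](\C)[N:9](C)/[CH:3]=[CH:5]\[NH2:1]` shows what has to happen. N1-H4 forms and N9-C4 forms, while C4-H4 breaks. Within the chain, N9-C3 drops to a single bond, C3-C5 rises to a double bond, and N1-C5 drops to a single bond. The reacting atoms close a ring of six atoms at the transition state.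

From the structures alone, the forecaster reasoned that the lone pair on N9 would be the most nucleophilic site of the chain and that C4 would be electrophilic. It therefore expected N9 to attack C4 as the opening move. That attack by itself would make N9 an iminium nitrogen and draw electron density away from N1, but the forecaster mistakenly thought that it would push density through C3 and C5 toward N1, and so make N1 basic enough to take H4. The hydrogen transfer was thus expected to come second. The forecaster thought that attack alone would give no stable species in the gas phase, so it expected a single passage with nothing to rest in on the way. The forecaster argued that a strong bond between carbon and hydrogen would have to be largely broken at the top, so it expected a saddle point nearer to the product. It also guessed a value for the barrier on the grounds that this bond should be costly to break.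

Now the path itself, from the reactant end. Two conventions come in here: what follows is electronic energy at B3LYP-D3(BJ)/def2-SVP in the gas phase wherever nothing else is named, with each barrier counted from the complex of the two partners, and by bond order is meant the Wiberg bond order in the IAO basis, by charge the IAO charge. Look at where H4 stands between C4 and N1, and at the gap from N9 to C4: 3% into the stretch of the path in which the bonds change, the electronic energy at B3LYP-D3(BJ)/def2-SVP in the gas phase stands at 20.1 kcal/mol above the complex of the two partners; N1-H4 is 1.73 Å long (bond order 0.09), N9-C4 is 2.56 Å long (0.03), C4-H4 is 1.09 Å long (0.84).

Where is the top of the path? The transition state lies at 35% of the stretch of the path in which the bonds change. On its position, the blind forecast that the transition state would be late does not hold: judged by how far the bond changes have come, the transition state is central. The climb to it comes out in the calculation as a 45.5 kcal/mol barrier in electronic energy above the complex of the two partners at B3LYP-D3(BJ)/def2-SVP in the gas phase, and a single-point energy on the same geometry gives a 52.6 kcal/mol barrier in electronic energy above the complex of the two partners at ωB97M-V/def2-TZVP//B3LYP-D3(BJ)/def2-SVP in the gas phase. As for the height, the blind forecast of 38.0 kcal/mol for the barrier in electronic energy above the complex of the two partners at B3LYP-D3(BJ)/def2-SVP in the gas phase was 7.5 kcal/mol too low.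

Do the three bonds change as one? Along the path C4-H4 and N1-H4 change together. Turning to the sequence of the two new bonds: the blind forecast that N9-C4 would change before N1-H4 along the path does not hold: along the path N9-C4 lags behind N1-H4. The forecast that the path would run in one stage holds: the path has a single stage.

What remains is the product end, where the thing to look at is the distance from N9 to C4 and how far H4 has left C4: 98% into the stretch of the path in which the bonds change, the electronic energy at B3LYP-D3(BJ)/def2-SVP in the gas phase stands at 12.2 kcal/mol below the complex of the two partners; N1-H4 is 1.01 Å long (bond order 0.88), N9-C4 is 1.58 Å long (1.02), C4-H4 is 2.13 Å long (0.02).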